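Groups on the nickel first, read straight off this step: `[Ni:2]([Cl:1])(<-[P:4](C(C)C)(C(C)C)C(C)C)[CH2:3][CH2:6]c1c(C)c(c(N)s1)C(c1ccc(Cl)cc1)=O>>[NiH:2]<-1(<-[CH2:3]=[CH:6]1c1c(c(c(N)s1)C(=O)c1ccc(cc1)Cl)C)([Cl:1])<-[P:4](C(C)C)(C(C)C)C(C)C`. The ligands on Ni2 at the start include triisopropylphosphine and chloride. Ni2 also carries C3, a methylene bonded to C6, and C6 bears a thiophene ring with amino and methyl groups on it, while a ketone links that ring to a chlorophenyl ring. What happens here is the loss of a beta hydrogen from a nickel alkyl to the metal. As drawn, Ni2-H6 forms while C6-H6 breaks; C6 joins Ni2 as part of the bound alkene. Both geometries and energies were obtained with OrbMol v2, which is a neural network potential.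

My plan for reading a step like this one: follow H6 first, then the carbon arm, then the other ligands on the metal. What is H6 doing at the start? The drawing omits it, but at the start H6 and C6 are already held by Ni2, an agostic contact. And how do the groups sit around Ni2? On Ni2, C3 lies opposite P4 at the start and the former H6 opposite Cl1 at the end, and no rearranged form was calculated.

Now the shape, starting with the hydrogen. Ni2-H6 is 1.59 Å before the step, 1.44 Å at the transition state and 1.44 Å after the step. C6-H6 is 1.24 Å before the step, and before the step Ni2-C6 comes to 2.11 Å. The saddle-point length of C6-H6 is left out, as the method fixes it less well. What does the arm do across the step? At the saddle point C3-C6 comes to 1.40 Å; it is 1.47 Å before the step and 1.36 Å after the step. How does the metal hold C3? Ni2-C3 is 1.89 Å before the step and 2.01 Å at the transition state. And the phosphorus and the chloride? Ni2-P4 reads 2.19 Å at the transition state, against 2.27 Å before the step and 2.15 Å after the step. Ni2-Cl1 runs from 2.18 Å before the step to 2.22 Å in the transition structure and to 2.25 Å after the step. The angle C3-Ni2-Cl1 goes from 96° through 93° in the transition state to 90°.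

Energies next. OrbMol v2 aims to copy ωB97M-V/def2-TZVPD, and a small network trained at that level on similar steps corrected its electronic energies. Which spin state applies here? The complex was taken as a singlet throughout. The scale is gas-phase electronic energy, from the first minimum. The step carries a barrier of 3.6 kcal/mol. The barrier is that of one starting conformer. How does the end sit against the start? The end lies at 0.7 kcal/mol against the start, which counts as level. How far can I lean on these energies? In one direction, forward or back, the barrier is near the error of the method. The electronic energies contain no zero-point energy, while a hydrogen moves in this step. The other steps of the cycle were not computed.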